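`CCOC(=O)[C:8]#[CH:5].C[S:1][OH:3]`

You have three bonds to watch: C8-H3 forms, C5-S1 forms and O3-H3 breaks, all in this drawn reaction: `CCOC(=O)[C:8]#[CH:5].C[S:1][OH:3]>>CCOC(=O)/[CH:8]=[CH:5]/[S@@:1](C)=[O:3]`. As drawn, from left to right, this step is a syn addition of a sulfenic acid to an alkyne over five centres, giving the vinyl sulfoxide. Partner A is `[CH:5]#[C:8]C(=O)OCC`, which bears C5 and C8, and partner B is `C[S:1][OH:3]`, which bears S1, O3 and H3.

Now look at the atoms around those bonds. C8 carries the ester group, and C5 carries its own hydrogen. C8 and C5 are joined by a triple bond on the left and by a double bond on the right, while S1-O3 goes from a single bond to a double bond. S1 carries a methyl group and O3, and O3 carries H3. H3 has to move from O3 to C8, and S1 has to bind to C5.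

What is open? How many stages does the path have? Where between its two ends does the saddle point lie? Which partner hands over electrons, and what does it cost to bend each one into shape?

Take the geometry. The optimised saddle point has lengths of 1.63 Å for C8-H3 and 2.25 Å for C5-S1 and 1.07 Å for O3-H3 at the transition state. Compare the finished bonds: the product has C8-H3 measuring 1.09 Å at the product end of the path and C5-S1 measuring 1.80 Å.

You need a yardstick now: the bond orders are of Wiberg's kind, in the IAO basis and the charges are IAO charges, at B3LYP-D3(BJ)/def2-SVP. How far has each bond come? C5-S1 stands at 53% of its change in bond order at the transition state, C8-H3 stands at 24% of its change in bond order, and O3-H3 stands at 22% of its change in bond order. What about the two bonds to H3? Along the path C8-H3 and O3-H3 change together. How many stages, then? The path has a single stage. And where does the saddle point lie? This is an early transition state.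

Which partner gives electrons? Partner B has given up 0.30 e of charge at the transition state, and partner A has taken up 0.30 e of charge at the transition state. The frontier orbitals come next: the gap from the HOMO of partner B to the LUMO of partner A at B3LYP-D3(BJ)/def2-SVP, 4.7 eV, is smaller than the gap from the HOMO of partner A to the LUMO of partner B at B3LYP-D3(BJ)/def2-SVP, 7.7 eV.

For the energies, you need one convention: unless something else is named, an energy here is an electronic energy at ωB97M-V/def2-TZVP on geometries from B3LYP-D3(BJ)/def2-SVP in the gas phase and a barrier is counted from the complex of the two partners. What does the bending cost? The electronic distortion energy of partner B at B3LYP-D3(BJ)/def2-SVP in the gas phase, 8.2 kcal/mol, is smaller than that of partner A, 18.0 kcal/mol.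

How high is the climb? The calculation gives a barrier that comes to 13.5 kcal/mol in electronic energy above the complex of the two partners at ωB97M-V/def2-TZVP//B3LYP-D3(BJ)/def2-SVP in the gas phase. And where does the step end? The path closes with a -31.5 kcal/mol reaction energy in electronic energy between the minima at the two ends of the path at ωB97M-V/def2-TZVP//B3LYP-D3(BJ)/def2-SVP in the gas phase.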